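`N[C:4](=O)[CH:1](O)C[CH:5]=[CH2:7]`

Which bonds have to be made and broken among C1, C4, C5 and C7 in `N[C:4](=O)[CH:1](O)C[CH:5]=[CH2:7]>>N[C:4](=O)[CH2:7][CH:5]1C[CH:1]1O`?

Sorted by what happens to the bonds, this step stands with steps that start from one molecule, from a public data set, recomputed at one level, in which likewise two carbon-carbon bonds form, a carbon-carbon bond breaks and a carbon-carbon double bond becomes a single bond. In the steps of one class the same bonds change and the same ones share an atom; the members have at most 10 non-hydrogen atoms.

Which labelled bonds change? C1-C5 forms, C4-C7 forms, C1-C4 breaks and C5-C7 drops to a single bond.

What is the reactant? It is an open chain of five carbons with a primary amide at one end and a terminal alkene at the other. C4 is the amide carbon: it bears the carbonyl oxygen and the amino group, and it is bonded to C1. C1 bears a hydroxyl group and one hydrogen, and a methylene group links it to C5. C5 bears one hydrogen and is double-bonded to C7, the methylene end of the chain.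

Which atoms make up the ring at the saddle point? The reacting atoms form a ring of four atoms there: C1, C4, C7 and C5.

What is new in the product? It has a three-membered carbon ring made of C1, C5 and the methylene group that linked them. In that ring C1 bears the hydroxyl group and C5 bears a side chain: C7, now a methylene group, carrying the amide carbon C4.

B3LYP-D3(BJ)/def2-SVP, gas phase, for energies, geometries and harmonic frequencies alike; in this class one molecule passes through the saddle point, and both barriers count from the minimum at the reactant end of the path. To the electronic barrier is added the change in zero-point energy, the energy that a molecule's vibrations keep even at absolute zero. This step's barrier is 84.5 kcal/mol in electronic energy and 82.7 kcal/mol with zero-point energy: a correction of -1.8 kcal/mol. Four in five of 257 counted steps of the class show a correction from -3.1 kcal/mol to -1.3 kcal/mol, median -2.0 kcal/mol; this step's correction lies inside that range. An estimate for a further step of the class: its electronic barrier with 2.0 kcal/mol taken off, give or take 1.1 kcal/mol; at least four counted steps in five bear that out. Tried on this step: 84.5 kcal/mol with 2.0 kcal/mol taken off comes to 82.5 kcal/mol; the calculation gives 82.7 kcal/mol: 0.2 kcal/mol off, inside the margin.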